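The groups at the reacting atoms can be read from the drawing: `CC(C)C(C)(C)[S@@H+:1][SiH2-:6]>>CC(C)C(C)(C)[S:1][SiH3:6]`. As drawn, from left to right, this step is a shift of a hydrogen from sulfur to silicon in the Lewis adduct of a silylene with a single thiol molecule, the second half of the insertion into the S-H bond, computed in the gas phase. On the left stands one molecule, in which S1 bears a formal positive charge and Si6 a formal negative charge, and H1 is bonded to sulfur. S1 also carries a tertiary alkyl group of six carbons, bound through a carbon with two methyl groups and an isopropyl group. Si6 carries two hydrogens of its own, neither of them labelled. On the right stands one molecule again, an alkyl silyl sulfide, and the two formal charges of the left side are absent from it. The new bond on the product side is Si6-H1, which forms between the silicon and the named hydrogen. The bond that is gone is S1-H1, which breaks at the sulfur. On the right, H1 is one of three hydrogens at Si6. The two reaction energies told here are taken between the reactant and the product, each at its lowest located minimum, as the product side's energy less the reactant side's; throughout this class one molecule becomes another; geometries, harmonic frequencies and energies are all computed at B3LYP-D3(BJ)/def2-SVP in the gas phase. This step's reaction energy: -41.9 kcal/mol in electronic energy, -41.0 kcal/mol with zero-point energy; the correction is +0.9 kcal/mol. Every vibration keeps some energy even at absolute zero, its zero-point energy, and the correction is the change of that energy; no molecule is gained or lost here, so the correction reflects stiffer or softer vibrations, not more or fewer of them. Whatever the class, over 17,607 computed steps in which one molecule becomes another, the largest with 26 non-hydrogen atoms, the correction has a median of 0.0 kcal/mol, and four in five lie between -0.9 kcal/mol and +1.9 kcal/mol; so the rule by the count of molecules reads, for a step of no known class: its electronic reaction energy unchanged, with 1.9 kcal/mol as the margin. For the 141 steps counted in this class alone the correction has a median of +0.8 kcal/mol and spans +0.7 kcal/mol to +1.0 kcal/mol in four cases of five; this step lies inside that range. The reaction energy with zero-point energy of a further step of this class is estimated as its electronic reaction energy plus 0.8 kcal/mol, the margin being 0.2 kcal/mol, and at least four in five of the counted corrections lie that near the median; neither margin says how accurate a reaction energy is at this level: each measures the spread of the correction. On this step the rule by the count of molecules adds nothing: -41.9 kcal/mol against -41.0 kcal/mol computed, 0.9 kcal/mol apart, inside the count's margin of 1.9 kcal/mol. Worked with the class's median, -41.9 kcal/mol plus 0.8 kcal/mol comes to -41.1 kcal/mol, which lies 0.1 kcal/mol from the computed -41.0 kcal/mol, inside the class's margin of 0.2 kcal/mol; the nearer estimate is the class's.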